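Bonds to make and break in `CC(=O)[C:4](C)=[N+:5]=[N-:7].COC[N:9]=[CH2:2]>>COC[N:9]1[N:7]=[N:5][C@:4](C)(C(C)=O)[CH2:2]1`: C4-C2 and N7-N9 are the new ones, and no bond breaks outright. As drawn, from left to right, this step is a 1,3-dipolar cycloaddition of a diazo compound to an imine.

Now the partners, atom by atom. The diazo compound `CC(=O)[C:4](C)=[N+:5]=[N-:7]` has the chain C4, N5, N7, drawn with two double bonds, a formal plus charge on N5 and a formal minus charge on N7. C4 is the diazo carbon and carries no hydrogen. It bears two groups: a methyl group and an acetyl group, whose carbonyl carbon is bonded directly to C4. The imine `COC[N:9]=[CH2:2]` has C2-N9 as its double bond. C2 is a bare methylene end, with two hydrogens and no substituent. N9 carries a methoxymethyl group, and the ether oxygen of that group stands one carbon away from N9.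

Next, the pairing of the ends. C4, the carbon end of the diazo chain, bonds to C2, the carbon end of the imine. N7, the terminal nitrogen, bonds to N9, the imine nitrogen. That makes one new carbon-carbon bond and one new nitrogen-nitrogen bond. C4-N5 drops to a single bond. C2-N9 drops to a single bond.

The product `COC[N:9]1[N:7]=[N:5][C@:4](C)(C(C)=O)[CH2:2]1` carries no formal charges. It holds a ring of five atoms, and walking round it goes from N9 to N7, on to N5, on to C4, on to C2 and back to N9. C4 now has four different neighbours: the methyl group, the acetyl group, N5 and C2. It is drawn as a stereocentre with one configuration. C2 is a ring methylene between C4 and N9. N9 has its methoxymethyl group outside the ring, and the acetyl group also stands outside the ring, on C4, with its carbonyl unchanged as drawn.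

At the saddle point, the reacting atoms C4, N5, N7, N9 and C2 form a ring of five atoms, and the carbonyl of the acetyl group lies s-trans to the C4-N5 bond.

Energies are electronic, at B3LYP-D3(BJ)/def2-SVP in the gas phase, counted from the complex of the two partners; how far a bond has come means the share made of its change in Wiberg bond order between the path's two ends. The barrier comes to 23.2 kcal/mol, the reaction energy to -12.3 kcal/mol. The saddle point has C4-C2 at 2.07 Å (bond order 0.46) and N7-N9 at 2.12 Å (bond order 0.35). The 60 steps of its class, computed alike, have a median of 38% for how far the two forming bonds have come at the saddle point, and eight of ten lie between 33% and 41%; here it is 39% on the mean: this step lies inside that span. These steps split at their median reaction energy, -14.4 kcal/mol: the more downhill half has its saddle points at a median of 34%, the other half at 40%: in this class the bonds have come less far at the saddle points of the more downhill steps; this step is of the less downhill half. Beside two other classes computed alike, from the most downhill on, each with its median reaction energy and the median of how far the bonds have come at its saddle points: a 1,3-dipolar cycloaddition of a nitrile oxide to a thiocarbonyl group, 68 steps: -35.1 kcal/mol, 23%; this step's class, 60 steps: -14.4 kcal/mol, 38%; a Diels-Alder reaction of an azine with an alkene, 221 steps: -6.9 kcal/mol, 42%. Over the steps of this step's class the bond in C4-C2's place is the further along at the saddle point in 62 of every 100, the one in N7-N9's place in 0; in 38 the two are level or no call can be made; in this step C4-C2 is the further along. Within 5 points of the median of this step's class: there lie eight of ten or more of its steps, and so much a next step of the class has to allow for; less far the more downhill that next step is. This step's reaction energy is better taken from ωB97M-V/def2-TZVP, which on the same geometries gives -19.4 kcal/mol. At ωB97M-V/def2-TZVP the median reaction energy for this step's class would be about -19 kcal/mol in place of -14.4 kcal/mol. At ωB97M-V/def2-TZVP the median reaction energy for the 1,3-dipolar cycloaddition of a nitrile oxide to a thiocarbonyl group would be about -45 kcal/mol in place of -35.1 kcal/mol. At ωB97M-V/def2-TZVP the median reaction energy for the Diels-Alder reaction of an azine with an alkene would be about -13 kcal/mol in place of -6.9 kcal/mol.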